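`c1ccc([C:5]2=[CH:9][C:1](=[O:8])[C:6](=[O:3])[O:7]2)c(C2OCCO2)c1>>c1ccc([C:5]([CH:9]=[C:1]=[O:8])=[O:7])c(C2OCCO2)c1.[C-:6]#[O+:3]`

`O=Cc1ccccc1[C:5]1=[CH:9][C:1](=[O:8])[C:6](=[O:3])[O:7]1>>O=Cc1ccccc1[C:5]([CH:9]=[C:1]=[O:8])=[O:7].[C-:6]#[O+:3]`

Read from left to right, both reactions drawn here are of one class: each is a loss of carbon monoxide from a furan-2,3-dione to an alpha-oxoketene.

What stays the same in both reactions is the reacting core: a five-membered ring of four carbons and one oxygen, joined through one of its carbons to a benzene ring. Going round that ring, C5 carries the benzene ring and is double-bonded to C9, which carries a hydrogen. C9 is bonded to C1, a ketone carbon bearing O8. C1 is bonded to C6, a carbonyl carbon bearing O3, and O7 links C6 to C5.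

Two bonds break, O7-C6 and C6-C1, and none forms. C6 leaves the ring with O3 still on it, and C6-O3 becomes the triple bond of carbon monoxide. O7-C5 rises to a double bond, C9-C5 drops to a single bond, and C1-C9 rises to a double bond, with O8 still on C1.

The one group that is changed stands on the benzene ring. The 1,3-dioxolan-2-yl member has there a second five-membered ring, a cyclic acetal, and the formyl member has an aldehyde group. In each, the group is bonded to the benzene carbon next to the one that carries C5, which places it further off from the reacting atoms, on an atom that is itself one bond away from the carbon bonded to C5.

The products of each member are carbon monoxide and an alpha-oxoketene, an aryl ketone at C5 with the ketene unit C9 and C1 beside it, and the changed group still in its place on the benzene ring.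

The zero of both barriers is the reactant at its lowest located minimum; each structure is the one optimised in the gas phase, with the solvent model added by a single-point calculation; all barriers here are electronic energies from one level, B3LYP-D3(BJ)/def2-SVP; which barrier is the lower is said only for gaps over 1.0 kcal/mol.

The barriers in the gas phase are 29.9 kcal/mol for the 1,3-dioxolan-2-yl member and 28.7 kcal/mol for the formyl member: the formyl member has the lower barrier, by 1.2 kcal/mol.

In a conductor-like polarizable continuum model of toluene the barrier is 31.4 kcal/mol for the 1,3-dioxolan-2-yl member and 30.0 kcal/mol for the formyl member, a gap of 1.4 kcal/mol with the formyl member as the lower.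

Between the gas phase and the conductor-like model of toluene the two barriers move by +1.5 kcal/mol (the 1,3-dioxolan-2-yl member) and +1.3 kcal/mol (the formyl member); taken as the formyl member's barrier less the 1,3-dioxolan-2-yl member's, the gap is -1.2 kcal/mol in the gas phase and -1.4 kcal/mol in the conductor-like model of toluene, a move of 0.2 kcal/mol.

Taking the counted pairs of the class together, 345 pairs of 238 reactions, 1.6 kcal/mol is the median size of a barrier's move and 0.2 kcal/mol that of a gap's; eight of ten gaps move by 0.5 kcal/mol or less; the order that is called in the gas phase, in 196 pairs, stands in the conductor-like model of toluene in 185, is turned round in none and is too close to call in 11; this pair is among those counted.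

For a further pair of this class, what the gap is in the gas phase serves as the estimate in the conductor-like model of toluene, and eight of ten stay within 0.5 kcal/mol of that; against a gap's 0.2 kcal/mol, a barrier's own median move is 1.6 kcal/mol: twice as much or more; what is counted is what the change of medium does to a pair's gap, not the error of the continuum model.

With 0.2 kcal/mol, the move of this pair's gap lies within the allowance of 0.5 kcal/mol; the formyl member has the lower barrier in the gas phase and in the conductor-like model of toluene alike: the order holds.

How often such an estimate holds was counted on some computed cases of the class; for further cases it may hold less often.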